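`[H]/N=[C:5](\[N:4]=[C:8](/C)N)[N:7](C)C`

Read off the drawing: C5 carries a dimethylamino group through N7 and a double bond to a nitrogen with one hydrogen, C8 carries a methyl group and an amino group, and N4 bridges the two carbons, all in `[H]/N=[C:5](\[N:4]=[C:8](/C)N)[N:7](C)C>>C[C:8](N)([N:4]=[C:5]=N)[N:7](C)C`. The bonds that change in this step: a carbon-nitrogen bond forms, a carbon-nitrogen bond breaks, a carbon-nitrogen single bond becomes a double bond and a carbon-nitrogen double bond becomes a single bond; the members of its class, steps that start from one molecule, drawn from a public data set and recomputed here, share this pattern. Of a structure only the changing bonds, and which of them have an atom in common, decide on membership; 10 non-hydrogen atoms is the largest member's size.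

The reactant is an open chain: the nitrogen with its hydrogen, C5, N4, C8 and the amino nitrogen stand in a row, with N7 branching off C5. N4 has two neighbours, C5 by a single bond and C8 by a double bond. C5 has three nitrogens around it, while C8 has two nitrogens and one carbon. N7 bears two methyl groups and no hydrogen. In this step N7-C8 forms as a new bond and N7-C5 breaks. C8-N4 drops to a single bond and C5-N4 rises to a double bond. At the saddle point N7, C5, N4 and C8 make up a ring of four atoms. New in the product: C8 has four single bonds, to the methyl carbon, the amino nitrogen, N7 and N4, and C5 has two neighbours, both nitrogens, each joined by a double bond.

The two barriers told here count from the minimum at the reactant end of the path; in this class one molecule passes through the saddle point; all at B3LYP-D3(BJ)/def2-SVP in the gas phase, the geometries and harmonic frequencies too. The zero-point energy is the vibrational energy left at absolute zero; the saddle point's share less the starting point's is added to the electronic barrier. -1.4 kcal/mol: that is the correction of this step, whose barrier is 47.0 kcal/mol in electronic energy and 45.6 kcal/mol with zero-point energy. 99 steps of the class are counted: their median correction is -1.6 kcal/mol, and four of five run from -2.5 kcal/mol to -0.8 kcal/mol; this step's correction lies inside that range. The rule to carry over: electronic barrier less 1.6 kcal/mol gives the barrier with zero-point energy, within 0.9 kcal/mol for at least four in five counted steps. Here: 45.4 kcal/mol with the median correction, 45.6 kcal/mol by the calculation: 0.2 kcal/mol apart, inside the margin.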